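`C[C:6](=[CH2:9])[N-:8][N+:3]#[C:5]CC#N>>C[C:6]1=[N:8][N:3]=[C:5](CC#N)[CH2:9]1`

`C[C:6](=[CH2:9])[N-:8][N+:3]#[C:5]c1cccc(F)c1>>C[C:6]1=[N:8][N:3]=[C:5](c2cccc(F)c2)[CH2:9]1`

Taken from left to right as drawn, the one reaction is a 1,5-electrocyclisation of an N-vinyl nitrile imine and so is the other.

The single change between the two structures is the group on C5: a cyanomethyl group in the cyanomethyl member, a 3-fluorophenyl group in the 3-fluorophenyl member. On the left-hand side of each reaction stands an open chain. In it, C6 is joined by a double bond to a terminal methylene carbon, C9, and by a single bond to N8. N8 bears a formal negative charge and is bonded to N3, which bears a formal positive charge and is triply bonded to C5. On the right-hand side of each reaction stands a five-membered ring with no formal charges. Its ring atoms run C5, N3, N8, C6, C9 and back to C5. The one new bond on the right-hand side is C5-C9, which closes the ring, and no pair of bonded atoms comes apart. C6-C9 drops to a single bond, N8-C6 rises to a double bond, and C5-N3, triple on the left-hand side, is a double bond on the right-hand side. The changed group sits directly on C5, an atom whose bonds change, on both sides.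

What is compared throughout is the electronic reaction energy at B3LYP-D3(BJ)/def2-SVP; one definition serves both members: right-hand side less left-hand side, taken between the reactant and the product, each at its lowest located minimum; two reaction energies within 1.0 kcal/mol of each other are too close to call; otherwise the more negative one is named as the lower; in the solvent model no structure is relaxed again: reactants and products stand as optimised in the gas phase.

In the gas phase the cyanomethyl member shows a reaction energy of -42.8 kcal/mol, the 3-fluorophenyl member one of -40.7 kcal/mol; the cyanomethyl member's reaction energy is the lower of the two, by 2.1 kcal/mol.

The cyanomethyl member's reaction energy in a conductor-like polarizable continuum model of acetonitrile amounts to -47.2 kcal/mol, the 3-fluorophenyl member's to -45.3 kcal/mol; the difference comes to 1.9 kcal/mol, and the lower value belongs to the cyanomethyl member.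

The difference, the 3-fluorophenyl member's reaction energy less the cyanomethyl member's, is what a formal exchange would cost or give: the 3-fluorophenyl member's reaction forwards together with the cyanomethyl member's backwards.

Putting the conductor-like model of acetonitrile in place of the gas phase shifts the cyanomethyl member's reaction energy by -4.4 kcal/mol and the 3-fluorophenyl member's by -4.6 kcal/mol; the difference between the two changes by 0.2 kcal/mol, from +2.1 kcal/mol to +1.9 kcal/mol.

In this class, where 86 pairs of 59 reactions are counted, the median shift of a reaction energy is 3.5 kcal/mol in size, the median change of a difference 0.5 kcal/mol; eight in ten differences change by 1.0 kcal/mol or less; of 54 pairs with a lower member in the gas phase, that member is still the lower in the conductor-like model of acetonitrile in 44, the other one in none, and the call is too close in 10; that count includes this pair.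

On a further pair from this class, the difference in the conductor-like model of acetonitrile can be put equal to the one in the gas phase, a rule that is off by 1.0 kcal/mol or less eight times out of ten; the lower member stays the lower in 44 of 54 pairs that can be ranked; one reaction energy alone shifts by 3.5 kcal/mol in the median, at least double the 0.5 kcal/mol of a difference; the counts compare one setting with the other and give no verdict on the continuum model.

In this pair the difference changes by 0.2 kcal/mol, within the rule's 1.0 kcal/mol; in the gas phase as in the conductor-like model of acetonitrile, the lower reaction energy belongs to the cyanomethyl member.

How often such an estimate holds was counted on some computed cases of the class; for further cases it may hold less often.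

B3LYP-D3(BJ)/def2-SVP puts the gas-phase reaction energies too high: on the same geometries ωB97M-V/def2-TZVP gives -55.1 kcal/mol for the cyanomethyl member and -52.2 kcal/mol for the 3-fluorophenyl member.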